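The forecaster saw only the drawn structures, the list of bonds that change, and the level and medium; no energy and no geometry of the calculation was available to it. The reactant is `[H]/N=[C:2](/C)[C:5](=[C:3](N)N)[NH2:1]` and the product is `[H]/N=[C:2](/C)[C:3](N)(N)[C-:5]=[NH2+:1]`. In the reactant C2 carries a methyl group and an imine nitrogen and is bonded to C5. C5 bears the amino nitrogen N1 and is drawn with a double bond to C3, which bears two amino groups. In the step C5-C2 breaks and C3-C2 forms, so C2 moves from one carbon of the drawn double bond to its neighbour. In the product C3 is a saturated carbon with two amino groups, while C5 is drawn with a negative formal charge and N1 with a positive one. The three reacting atoms C2, C3 and C5 make up a ring of three atoms at the transition state.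

The forecaster pictured a bridged arrangement in which C2 would be partly bound to both carbons at once. It reasoned that the product side should lie high in energy, since a conjugated alkene with three amino groups would be exchanged for a carbon with a lone pair and a single amino group. The forecaster argued that the bridged ring and the partial loss of conjugation at C2 would add further cost. The forecaster mistakenly held that no lone pair could assist the migrating carbon directly; the imine nitrogen on C2 has one that can, lying anti to the breaking bond. From the expected rise in energy the forecaster inferred that the transition state should come late. The new bond was expected to be already developed there, and the old bond was expected to be stretched beyond a normal single bond. Of the two, the forming bond was guessed to be the shorter.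

The geometry comes before the energy. The calculation starts with C5-C2 measuring 1.47 Å at the reactant end of the path and ends with C3-C2 measuring 1.56 Å at the product end of the path. At the saddle point it gives lengths of 1.86 Å for C3-C2 and 1.94 Å for C5-C2 at the transition state. For the electronic description, the charges are IAO charges and the bond orders are of Wiberg's kind, in the IAO basis. The calculation then finds a bond order of 0.51 for C3-C2 at the transition state and a bond order of 0.42 for C5-C2. On the degree of change, the two forming and breaking bonds have made 59% of their change in bond order on average. The other two bonds of the list show a bond order of 1.35 for C5-N1 and a bond order of 1.17 for C5-C3. According to the calculation, the path has a single stage.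

For the energies, barriers are counted from the minimum at the reactant end of the path; unless something else is named they are given in electronic energy, in the gas phase, at B3LYP-D3(BJ)/def2-SVP. The calculation gives a barrier of 64.2 kcal/mol in electronic energy above the minimum at the reactant end of the path at B3LYP-D3(BJ)/def2-SVP in the gas phase. It also gives a reaction energy of 43.7 kcal/mol in electronic energy between the minima at the two ends of the path at B3LYP-D3(BJ)/def2-SVP in the gas phase.

The verdicts can now be taken item by item. On the height of the climb, the blind forecast of 58.0 kcal/mol for the barrier in electronic energy above the minimum at the reactant end of the path at B3LYP-D3(BJ)/def2-SVP in the gas phase came out 6.2 kcal/mol too low. On the place of the saddle point along the path, the blind forecast that the transition state would be late does not hold: the transition state is central. On the forming bond, the blind forecast of 1.95 Å for C3-C2 at the transition state came out 0.09 Å too long, which counts as a hit. On the breaking bond, the forecast of 2.05 Å for C5-C2 came out 0.11 Å too long, which counts as a hit.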